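`CC[n:4]1[n:2][c:8](C(C)C)[o:1][c:3]1=O`

Ring first. An ethyl group sits on N4, an isopropyl group sits on C8, and C3 carries the exocyclic carbonyl oxygen, with O1 and N4 as its ring neighbours. N2 stands between N4 and C8. The ring in the reactant has five atoms. The step as drawn: `CC[n:4]1[n:2][c:8](C(C)C)[o:1][c:3]1=O>>CC[N-:4][N+:2]#[C:8]C(C)C.O=[C:3]=[O:1]`. As drawn, from left to right, this step is a loss of carbon dioxide from a 1,3,4-oxadiazol-2(3H)-one to a nitrile imine. Two ring bonds break, C8-O1 and N4-C3, and none forms. Carbon dioxide takes C3 and O1 with it. The other product is drawn with a triple bond between N2 and C8, a formal positive charge on N2 and a formal negative charge on N4.

From these structures one would expect a fairly stable ring going over to a high-energy, charge-separated dipole. The forecaster reasoned that the step should be strongly uphill and that the barrier should lie well above the reaction energy. The forecaster inferred a figure for the barrier from this. The forecaster argued that stretching C8-O1 would let N2 push its lone pair into C8. The isopropyl group should stabilise the positive character building there. N4-C3 was thought to be amide-like, and it should stay strong until the carbonyl had largely become carbon dioxide. So C8-O1 should lengthen first and N4-C3 should follow. The forecaster pictured one concerted but asynchronous passage over a single transition state with no intermediate. A markedly uphill step should have a transition state that looks like the products, so the transition state should be late.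

Conventions before the first number: unless the sentence names something else, read every energy as electronic energy at B3LYP-D3(BJ)/def2-SVP in the gas phase and every barrier as measured from the minimum at the reactant end of the path. Also, by bond order is meant the Wiberg bond order in the IAO basis, by charge the IAO charge.

The bonds to watch on the path are C8-O1 and N4-C3. At 50% of the stretch of the path in which the bonds change, the electronic energy at B3LYP-D3(BJ)/def2-SVP in the gas phase is 53.0 kcal/mol above the minimum at the reactant end of the path, with C8-O1 at 2.44 Å (bond order 0.13), N4-C3 at 1.62 Å (0.68).

Where does the transition state lie? The transition state comes at 56% of the stretch of the path in which the bonds change. The blind forecast that the transition state would be late holds: the two breaking bonds have made 70% of their change in bond order at the transition state, on average: by that measure (under 40% early, over 60% late) it is late; where it lies on the way, in per cent of the stretch, is another measure.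

And how high is it? The step has a barrier that comes to 58.1 kcal/mol above the minimum at the reactant end of the path, in electronic energy at ωB97M-V/def2-TZVP//B3LYP-D3(BJ)/def2-SVP in the gas phase. The path's own profile shows a barrier that comes to 53.3 kcal/mol above the minimum at the reactant end of the path, in electronic energy at B3LYP-D3(BJ)/def2-SVP in the gas phase. The blind forecast of 40.0 kcal/mol for the barrier in electronic energy above the minimum at the reactant end of the path at B3LYP-D3(BJ)/def2-SVP in the gas phase turned out 13.3 kcal/mol too low.

Do C8-O1 and N4-C3 change together or one after the other? The blind forecast that C8-O1 would change before N4-C3 along the path holds: along the path N4-C3 lags behind C8-O1. C8-O1 is half changed at 26% of the stretch of the path in which the bonds change, and N4-C3 is half changed at 58% of that stretch. As for the shape of the passage, the blind forecast that the path would run in one stage holds: along the path the bonds change in one stage.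

Same two bonds again, C8-O1 and N4-C3. At 97% of the stretch of the path in which the bonds change, the electronic energy at B3LYP-D3(BJ)/def2-SVP in the gas phase is 49.0 kcal/mol above the minimum at the reactant end of the path, with C8-O1 at 3.00 Å (bond order 0.01), N4-C3 at 2.23 Å (0.15). From the point at 97% of that stretch the energy has 6.3 kcal/mol yet to fall to the minimum at the product end of the path. The calculation gives a 42.7 kcal/mol reaction energy between the minima at the two ends of the path, in electronic energy at B3LYP-D3(BJ)/def2-SVP in the gas phase.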